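A: The step as drawn is `N#C[C:2](=[CH2:6])[CH2:8][N:7]=[N+:5]=[N-:1]>>N#C[C:2]([CH2:6][N:1]=[N+:5]=[N-:7])=[CH2:8]`. Read the left side. C2 carries the cyano group and has two other carbon neighbours, C6 and C8. C6 is the methylene end of the double bond to C2. C8 is a methylene group carrying the azide through N7, with N5 in the middle of the azide and N1 at its end.

B: And the right side?

A: There C6 is a methylene group carrying the azide through N1, and C8 is the methylene end of the double bond to C2. The cyano group stays on C2.

B: Which bonds must change, then?

A: N1-C6 forms and N7-C8 breaks. C8-C2 rises to a double bond, and C2-C6 drops to a single bond. The atoms of the new bond, N1 and C6, are the two ends of one chain running through N5, N7, C8 and C2.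

B: Name the step.

A: The step drawn here, read from left to right, is a [3,3]-sigmatropic shift of an allylic azide (Winstein rearrangement). The molecules on the two sides of this step are the same, though atoms have changed places: the step is degenerate.

B: Three things stay open. How high is the saddle point? How far does that number move from one level to another? And how do the two ends of the path compare?

A: Unless something else is named, barriers are counted from the reactant at its lowest located minimum and given in electronic energy, in the gas phase, at ωB97M-V/def2-TZVP//B3LYP-D3(BJ)/def2-SVP. The saddle point carries a barrier that comes to 28.2 kcal/mol above the reactant at its lowest located minimum, in electronic energy at ωB97M-V/def2-TZVP//B3LYP-D3(BJ)/def2-SVP in the gas phase.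

B: And on those same structures at other levels?

A: One set of structures, the saddle point and the minima on both sides as optimised at B3LYP-D3(BJ)/def2-SVP, gives a barrier in electronic energy above the reactant at its lowest located minimum in the gas phase of 27.0 kcal/mol at B3LYP-D3(BJ)/def2-SVP, 23.5 kcal/mol at B3LYP-D3(BJ)/6-31G(d), 28.9 kcal/mol at M06-2X/def2-TZVP, 26.9 kcal/mol at PBE0-D3(BJ)/def2-TZVP and 28.2 kcal/mol at ωB97M-V/def2-TZVP.

B: Now take each against the level of the geometries themselves.

A: In electronic energy in the gas phase, the change from B3LYP-D3(BJ)/def2-SVP to B3LYP-D3(BJ)/6-31G(d)//B3LYP-D3(BJ)/def2-SVP lowers the barrier, counted from the reactant at its lowest located minimum, by 3.5 kcal/mol.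

B: The next?

A: In electronic energy in the gas phase, the change from B3LYP-D3(BJ)/def2-SVP to M06-2X/def2-TZVP//B3LYP-D3(BJ)/def2-SVP raises the barrier, counted from the reactant at its lowest located minimum, by 1.9 kcal/mol.

B: And the remaining comparison?

A: In electronic energy in the gas phase, the change from B3LYP-D3(BJ)/def2-SVP to PBE0-D3(BJ)/def2-TZVP//B3LYP-D3(BJ)/def2-SVP moves the barrier, counted from the reactant at its lowest located minimum, by 0.1 kcal/mol: the two values count as about the same.

B: Where does the step lead?

A: The calculation returns a reaction energy of 0.0 kcal/mol between the minima at the two ends of the path, in electronic energy at B3LYP-D3(BJ)/def2-SVP in the gas phase. The path shows a reaction energy of 0.0 kcal/mol between the minima at the two ends of the path, in electronic energy at ωB97M-V/def2-TZVP//B3LYP-D3(BJ)/def2-SVP in the gas phase.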